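The drawn reaction, `[C@@H:9]1([O:4][C:8](C)=[O:7])[CH2:2]C(=C(c2cc(c(c(c2)OC)OC)OC)/C1=N\O)c1cc(c(cc1)OC)OC(C)C>>c1c(OC)c(OC(C)C)cc(c1)C1[CH:2]=[CH:9]/C(C=1c1cc(c(c(c1)OC)OC)OC)=N/O.[O:4]=[C:8](C)[OH:7]`, puts an acetate group on C9, a carbon of a five-membered ring, through O4. On one side C9 is bonded to the oxime carbon. On the other side lies C2, a ring carbon with two hydrogens, H2 among them. C2 is bonded to a carbon of the ring alkene, and that carbon bears an aryl group.

Which bonds have to change? C9-O4 breaks and C2-H2 breaks. O7-H2 forms, on the carbonyl oxygen of the acetate. C9-C2 turns into a double bond in the ring. In the acetate unit, C8-O7 drops to a single bond and O4-C8 turns into a double bond. The reaction is a loss of acetic acid from an acetate.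

What should such a step cost? The forecaster pictured O7 pulling H2 off C2 in a cyclic transition state. It reasoned that the oxime would make H2 more acidic than a normal alkyl hydrogen through the ring alkene. It thought that the five-membered ring would hold H2 and the acetate nearly eclipsed. The forecaster expected these two features to lower the barrier. It argued that the oxime carbon would give charge on C9 only modest help. It expected this electron-poor C9 and the diene ring of the product to raise the barrier.

Where should H2 sit between C2 and O7? The forecaster reasoned that a somewhat acidic hydrogen and a strongly basic carboxylate oxygen would place it a little closer to O7 than to C2.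

How long are the bonds in question at the transition state? The optimised reactant has C9-O4 of length 1.44 Å at the path's start and a C2-H2 distance of 1.09 Å at the path's start. The saddle point shows O7-H2 of length 1.27 Å and C9-O4 at 1.96 Å and C2-H2 at 1.34 Å. The acetic acid of the product has O7-H2 at 0.98 Å at the path's end. For the bond to O7, the blind forecast of 1.29 Å for O7-H2 at the saddle point lay 0.02 Å too long. The guess of 1.33 Å for C2-H2 lay 0.01 Å too short.

How far has each bond changed at the saddle point? Throughout, Wiberg bond orders stem from GFN2-xTB. The computed structure has a bond order of 0.38 for O7-H2 in the transition state, a bond order of 0.42 for C2-H2 and a bond order of 0.34 for C9-O4. The acetate unit and the ring carry a bond order of 1.41 for C8-O7, a bond order of 1.48 for O4-C8 and a bond order of 1.31 for C9-C2.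

How high is the step? For this question, values are gas-phase free energy (298 K, 1 atm, low modes after Grimme), measured from the path's first minimum. The origin of the geometries and energies is the neural network potential OrbMol v2. The potential imitates ωB97M-V in def2-TZVPD. Every electronic energy carries a correction from a small network trained on related steps at the potential's target DFT level. The calculation puts the step at a 41.4 kcal/mol barrier. The blind guess of 42.0 kcal/mol for the barrier turned out 0.6 kcal/mol too high. The barrier rests on one initial conformer.

How do the products compare with the reactant? This step has a reaction energy that comes to 2.6 kcal/mol, between the two end minima, the products lying together as one complex. The correction enters the electronic energy only, and the thermal terms are the potential's own.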